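How far along its path does the saddle point of this step lie, and where does that stand among the steps of its class?

Let us start at the reactant end of the path, where no bond has begun to change, and look at what has to happen. Written out with its labelled atoms, the step runs `c1ccc(-[c:11]2[n:7][cH:4][cH:8][n:2][n:3]2)cc1.C1[CH:9]=[CH:10]1>>c1ccc([C@@:11]23[N:7]=[CH:4][C@@H:8]([N:2]=[N:3]2)[C@@H:10]2C[C@H:9]32)cc1`. As drawn, from left to right, this step is a Diels-Alder reaction of an azine with an alkene.

Take the azine, `c1ccc(-[c:11]2[n:7][cH:4][cH:8][n:2][n:3]2)cc1`. Its six-membered ring holds three nitrogens and three carbons, and if you walk round it you meet C11, N7, C4, C8, N2 and N3, and return to C11. C11 carries a phenyl group and has a ring nitrogen on each side, N7 and N3. C8 carries a hydrogen, with N2 on one side and C4 on the other, and C4 carries a hydrogen as well. C11 and C8 stand opposite each other in the ring, with two ring atoms between them either way round. The alkene, `[CH:10]1=[CH:9]C1`, is cyclopropene: a three-membered ring in which C9 and C10 share the double bond, each carries one hydrogen, and a methylene carbon closes the ring.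

Now read the right-hand side, `[CH:4]1=[N:7][C@:11]2(c3ccccc3)[N:3]=[N:2][C@H:8]1[C@@H:10]1C[C@@H:9]12`. Two bonds form, C11-C9 and C8-C10, and each joins a carbon of the azine to a carbon of the alkene. C9-C10 drops to a single bond. Inside the old six-membered ring, C11-N3, C11-N7, N2-C8 and C4-C8 each drop to a single bond, while N3-N2 and N7-C4 each rise to a double bond. No bond breaks as drawn.

Look at the new neighbours of the reacting atoms. C11 now has four single bonds, to the phenyl group, N3, N7 and C9. C8 has its hydrogen, N2, C4 and C10. These two carbons are joined by three bridges of two atoms each: N3 and N2, N7 and C4, C9 and C10. C9 and C10 stay in the three-membered ring with the methylene carbon.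

That leaves one matter for the calculation: how far these changes have come at the saddle point.

A bond's progress is the share made of its change in Wiberg bond order from end to end of the path; the energies, electronic, in the gas phase, at B3LYP-D3(BJ)/def2-SVP, count from the complex of the two partners. The barrier comes to 13.6 kcal/mol, the reaction energy to -27.5 kcal/mol. At the saddle point C11-C9 measures 2.29 Å (bond order 0.27) and C8-C10 measures 2.17 Å (bond order 0.34). The 422 steps of its class, computed alike, have a median of 42% for how far the two forming bonds have come at the saddle point, and eight of ten lie between 39% and 45%; here it is 32% on the mean: this step lies under the lower end of that span. Of these steps the half with a reaction energy of -5.7 kcal/mol or under has its saddle points at a median of 41%, the other half at 44%: in this class the bonds have come less far at the saddle points of the more downhill steps; this step is of the more downhill half. Three classes computed alike, in the order of their median reaction energies, each with that median and with the median of how far the bonds have come at its saddle points: a diimide reduction of an alkene, 231 steps: -71.4 kcal/mol, 21%; a transfer of two hydrogens from an amine borane to an imine, 82 steps: -20.6 kcal/mol, 38%; this step's class, 422 steps: -5.7 kcal/mol, 42%. A next step of this step's class has 3 points to allow for around the class's median: eight of ten or more of its steps keep within that; less far the more downhill that next step is. This step's reaction energy is better taken from ωB97M-V/def2-TZVP, which on the same geometries gives -34.6 kcal/mol. At ωB97M-V/def2-TZVP the median reaction energy for this step's class would be about -12 kcal/mol in place of -5.7 kcal/mol.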